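In `C[C:2]1=[N+:3]([O-:4])CCC1.C[N:8]=[CH2:5]>>C[C@:2]12CCC[N:3]1[O:4][N:8](C)[CH2:5]2`, a methyl group sits on C2 and a methyl group sits on N8, and C5 is a methylene end with two hydrogens. As drawn, from left to right, this step is a 1,3-dipolar cycloaddition of a nitrone to an imine. This way round is one of two ways in which these two partners could add; calculation alone does not settle which way such partners take in an experiment. The nitrone is a ring of five atoms: C2, N3 and three methylene carbons. C2 is double-bonded to N3, N3 carries the formal positive charge, and O4 on N3 carries the formal negative charge. The imine is an open-chain molecule with a double bond between C5 and N8. Two bonds form: C2-C5 joins the two carbons, and O4-N8 joins the oxygen of the nitrone to the nitrogen of the imine. C2-N3 drops to a single bond, and C5-N8 drops to a single bond. The product carries no formal charges. A new ring of five atoms closes through C2, N3, O4, N8 and C5, and it shares atoms C2 and N3 with the first ring. In the product, C2 is bonded to its methyl group, C5, N3 and a ring methylene, and it is drawn as a stereocentre. O4 stands between N3 and N8. One level serves throughout, B3LYP-D3(BJ)/def2-SVP, and the energies are electronic; the geometries are those optimised in the gas phase, and a solvent model enters by single-point energies on them; each barrier stands above the separated molecules. For this step a barrier of 18.2 kcal/mol in the gas phase stands beside one of 19.8 kcal/mol in a conductor-like polarizable continuum model of toluene: the change of medium shifts the barrier by +1.6 kcal/mol. Among the steps counted for the class, 63 in all, eight of ten shifts lie from +1.2 kcal/mol to +2.5 kcal/mol, around a median of +1.9 kcal/mol; this step does not belong to those counted and lies within that span; like most steps that carry a note of their own, this step was left out of the count. Should a further step of the class come up, the barrier in the conductor-like model of toluene is estimated as the one in the gas phase plus 1.9 kcal/mol, in most cases within 0.7 kcal/mol, the span's greatest distance from the median; the margin speaks of the shift alone and leaves open whether the continuum model is right. Taking this step as the case, 18.2 kcal/mol plus 1.9 kcal/mol is 20.1 kcal/mol; in the conductor-like model of toluene the calculation finds 19.8 kcal/mol, so that 0.3 kcal/mol lies between the two, inside the margin; the barrier in the gas phase, left as it is, lies 1.6 kcal/mol from the value computed in the conductor-like model of toluene.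

How often such an estimate holds was counted on some computed cases of the class; for further cases it may hold less often.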